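`CC[C:9](CC)([CH2:8]C#N)[S@@:5](C)=[O:4]>>CC[C:9](CC)=[CH:8]C#N.C[S:5][OH:4]`

`CC[C:9](CC)([CH2:8]C(C)=O)[S@:5](C)=[O:4]>>CC[C:9](CC)=[CH:8]C(C)=O.C[S:5][OH:4]`

Read from left to right, both reactions drawn here are of one class: each is a sulfoxide syn elimination.

What stays the same in both: the sulfoxide core of the reactant. C9 is a quaternary carbon carrying two ethyl groups, the sulfur S5 and the methylene carbon C8. S5 carries a methyl group and the oxygen O4, and H8 is one of the two hydrogens on C8. The bond changes are also shared, so I'll note them once. O4 picks up H8 from C8: H8-O4 forms and H8-C8 breaks. C9-S5 breaks as well, C8-C9 rises to a double bond, and S5-O4 drops to a single bond. The ethyl groups and the methyl group on S5 ride along unchanged.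

One group differs, and it's the one on C8. The cyano member has a cyano group there. The acetyl member has an acetyl group, bonded to C8 through its carbonyl carbon. Either way, the changed group sits directly on a reacting atom: C8 is the carbon that gives up H8, and it is next to C9.

Each reaction gives two products. One is an alkene with both ethyl groups on C9 and, on C8, one hydrogen plus the cyano or acetyl group. The other is the same for both members: a sulfenic acid in which S5 bears the methyl group and O4, and O4 bears the former H8.

The numbers compared are electronic energies in the gas phase; both members' barriers are counted from the reactant at its lowest located minimum; at 1.0 kcal/mol or less a gap counts as too close to call; one set of geometries, from B3LYP-D3(BJ)/def2-SVP, serves both levels.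

At B3LYP/def2-SVP the calculation gives 14.8 kcal/mol for the cyano member and 12.4 kcal/mol for the acetyl member: the two lie 2.4 kcal/mol apart, and the acetyl member has the lower barrier.

For the cyano member the barrier at B3LYP-D3(BJ)/def2-SVP is 15.9 kcal/mol, for the acetyl member it is 14.1 kcal/mol; the acetyl member's is the lower by 1.8 kcal/mol.

The cyano member's barrier moves by +1.1 kcal/mol from B3LYP/def2-SVP to B3LYP-D3(BJ)/def2-SVP, the acetyl member's by +1.7 kcal/mol; with its sign, as the acetyl member's barrier less the cyano member's, the gap reads -2.4 kcal/mol and then -1.8 kcal/mol: a move of 0.6 kcal/mol.

Across 71 counted pairs of 85 reactions in this class, a barrier's move has a median size of 1.0 kcal/mol, a gap's move one of 0.5 kcal/mol, and eight of ten gaps move by no more than 1.0 kcal/mol; taken over the 40 pairs whose gap is called at B3LYP/def2-SVP: the same order at B3LYP-D3(BJ)/def2-SVP in 33, the other order in none, too close to call in 7; this pair is among those counted.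

Where a further pair of the class comes in, the gap at B3LYP/def2-SVP stands for the gap at B3LYP-D3(BJ)/def2-SVP, give or take 1.0 kcal/mol in eight cases of ten; a barrier by itself moves by 1.0 kcal/mol in the median, at least twice as far as a gap (0.5 kcal/mol); the 1.0 kcal/mol comes from the spread of the gaps' moves and says nothing of the error of either level.

This pair's gap moves by 0.6 kcal/mol, within the allowance of 1.0 kcal/mol; and the order stands: the lower barrier is the acetyl member's at B3LYP/def2-SVP and at B3LYP-D3(BJ)/def2-SVP.

How often such an estimate holds was counted on some computed cases of the class; for further cases it may hold less often.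

The barriers are better taken from ωB97M-V/def2-TZVP, which on the same geometries gives 25.9 kcal/mol for the cyano member and 23.3 kcal/mol for the acetyl member.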